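What does this step do to its two molecules, bond by bond, and how high is its barrier?

Begin with what sits on the reacting atoms in the step as drawn: `[BH3-:6][NH3+:7].COC[C:9](c1ccc(C#N)cc1)=[O:2]>>[BH2:6][NH2:7].COC[C@H:9](c1ccc(C#N)cc1)[OH:2]`. As drawn, from left to right, this step is a transfer of two hydrogens from an amine borane to a carbonyl group.

Take the amine borane. Boron B6 and nitrogen N7 are joined by a single bond, with a formal negative charge on B6 and a formal positive charge on N7. B6 bears three hydrogens, one of them named H6. N7 also bears three hydrogens, one of them named H7. Nothing else is attached to either atom, and the whole molecule is these two heavy atoms and their six hydrogens.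

The partner is a ketone. Its carbonyl carbon C9 is double-bonded to O2 and carries two groups. One is a methoxymethyl group, whose ether oxygen stands one carbon away from C9. The other is a six-membered benzene ring with a cyano group at the position opposite its point of attachment. Neither C9 nor O2 bears a hydrogen.

Two bonds break and two form, all of them bonds to hydrogen. B6-H6 breaks and H6-C9 forms, which carries H6 from boron to carbon. H7-N7 breaks and H7-O2 forms, which carries H7 from nitrogen to oxygen. In the same step, C9-O2 drops to a single bond.

The ketone has become a secondary alcohol: C9 now bears the former H6 and is a stereocentre, drawn with one configuration, and O2 bears the former H7 as a hydroxyl group. The other product keeps B6 bonded to N7, each with two hydrogens and with the formal charges gone.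

The geometries come from B3LYP-D3(BJ)/def2-SVP; the barriers, electronic energies in the gas phase, count from the complex of the two partners. The barriers here count from the complex to which the two molecules first bind: at B3LYP-D3(BJ)/def2-SVP it lies 11.7 kcal/mol below them, and from them the barrier would read -0.3 kcal/mol, a negative number. Keep basis-set superposition in mind: with a double-zeta basis, partners that sit close use each other's basis functions, so the complex and the saddle point both come out a few kcal/mol too low relative to the separated molecules. 11.4 kcal/mol at B3LYP-D3(BJ)/def2-SVP, 14.5 kcal/mol at ωB97M-V/def2-TZVP: this step's barrier moves by +3.1 kcal/mol between the two. In its class, 155 steps computed alike, the same change comes to +3.4 kcal/mol in the median and to between +2.4 kcal/mol and +4.3 kcal/mol in eight of ten: this step lies inside that span. What to allow for on a next step of this class computed alike: 1.0 kcal/mol around the barrier at B3LYP-D3(BJ)/def2-SVP with the class's median added, as in eight of ten or more of these steps. For this step the sum is 14.8 kcal/mol and the barrier at ωB97M-V/def2-TZVP 14.5 kcal/mol: 0.3 kcal/mol apart, within the allowance; without the median added the miss is 3.1 kcal/mol; this step is itself among the 155 steps counted.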